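Which way round does the azide `N#Cc1ccc([N:4]=[N+:6]=[N-:5])cc1` add across the carbon-carbon double bond of `C/[CH:9]=[CH:8]/[N+](=O)[O-]`: does the nitro-bearing carbon end up on the terminal nitrogen or on the substituted nitrogen?

The answer starts from the labelled atoms. In the azide, N4 carries the aryl ring, N6 is the central nitrogen with a formal plus charge, and N5 is the terminal nitrogen with a formal minus charge. In its partner, C8 carries the nitro group and C9 carries the methyl group. Two new bonds must join the two ends of the azide to the two carbons, so a ring of five atoms closes, built from N4, N6, N5 and the two carbons. The cyano group and the nitro group stay as drawn, and no bond of theirs forms or breaks.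

That leaves two ways to pair the atoms. One path, `N#Cc1ccc([N:4]=[N+:6]=[N-:5])cc1.C/[CH:9]=[CH:8]/[N+](=O)[O-]>>C[C@@H:9]1[N:4](c2ccc(C#N)cc2)[N:6]=[N:5][C@H:8]1[N+](=O)[O-]`, forms N4-C9 and N5-C8 and goes by the name nitro-bearing carbon at terminal nitrogen. The other, `N#Cc1ccc([N:4]=[N+:6]=[N-:5])cc1.C/[CH:9]=[CH:8]/[N+](=O)[O-]>>C[C@@H:9]1[N:5]=[N:6][N:4](c2ccc(C#N)cc2)[C@H:8]1[N+](=O)[O-]`, forms N4-C8 and N5-C9 and goes by the name nitro-bearing carbon at substituted nitrogen. In both drawn products N4 has three single bonds, to the aryl ring, to N6 and to a ring carbon; N5 has a double bond to N6 and a single bond to the other ring carbon; and the formal charges on N6 and N5 are gone. On both paths C8-C9 drops to a single bond. The products differ in the neighbours of the ring carbons: C8, with its nitro group, is bonded to N5 in one and to N4 in the other.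

How far have the new bonds come at each transition state? How high is each barrier? What sets the two transition states apart?

The bonds come into view through their computed orders. Bond orders are Wiberg bond orders in the IAO basis and charges are IAO charges, at B3LYP-D3(BJ)/def2-SVP. Take the pairing that joins N5 to C8: N4-C9 stands at 37% of its change in bond order at the transition state of the nitro-bearing carbon at terminal nitrogen path, and N5-C8 stands at 34% of its change in bond order. Does one of these two new bonds run ahead of the other? At the transition state of the nitro-bearing carbon at terminal nitrogen path, N4-C9 and N5-C8 are about equally far along. Now the pairing that joins N4 to C8: N4-C8 stands at 32% of its change in bond order at the transition state of the nitro-bearing carbon at substituted nitrogen path, and N5-C9 stands at 43% of its change in bond order. Where do these saddle points stand along their paths? The transition state is early in both paths.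

Now the energies. The level is ωB97M-V/def2-TZVP//B3LYP-D3(BJ)/def2-SVP in the gas phase, the energies are given in electronic energy and a barrier is counted from the separated molecules, unless something else is named. Both paths start from the same two molecules. The barrier in electronic energy above the separated molecules at ωB97M-V/def2-TZVP//B3LYP-D3(BJ)/def2-SVP in the gas phase on the nitro-bearing carbon at terminal nitrogen path, 18.7 kcal/mol, and that on the nitro-bearing carbon at substituted nitrogen path, 19.4 kcal/mol, are about the same. As a single gap, the barrier in electronic energy above the separated molecules at ωB97M-V/def2-TZVP//B3LYP-D3(BJ)/def2-SVP in the gas phase of the nitro-bearing carbon at substituted nitrogen path and that of the nitro-bearing carbon at terminal nitrogen path lie 0.7 kcal/mol apart, which counts as about the same. As for the verdict, the nitro-bearing carbon at terminal nitrogen path and the nitro-bearing carbon at substituted nitrogen path lie too close to name a winner.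

What do the charges at the two saddle points show? For the azide nitrogens, the two paths are about the same in the charge on N4 and the charge on N5, all at the transition state. The two carbons of the former double bond come next. The pairing that joins N5 to C8 carries -0.13 e on C8 at the transition state of the nitro-bearing carbon at terminal nitrogen path and -0.05 e on C9. The pairing that joins N4 to C8 carries -0.08 e on C8 at the transition state of the nitro-bearing carbon at substituted nitrogen path and -0.10 e on C9.

And the two rings once they are closed? The reaction energy in electronic energy between the separate, relaxed molecules of the two sides at ωB97M-V/def2-TZVP//B3LYP-D3(BJ)/def2-SVP in the gas phase on the nitro-bearing carbon at terminal nitrogen path, -27.5 kcal/mol, is higher than that on the nitro-bearing carbon at substituted nitrogen path, -31.3 kcal/mol. One further pair of barriers remains: the barrier in electronic energy above the separated molecules at B3LYP-D3(BJ)/def2-SVP in the gas phase on the nitro-bearing carbon at terminal nitrogen path, 12.9 kcal/mol, and that on the nitro-bearing carbon at substituted nitrogen path, 12.9 kcal/mol, are about the same.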